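`C[C:1]1=[CH:4][C:8](=O)[C@@H:2]1c1ccco1`

No new bond has to be made and one has to break, C8-C2, in the ring of `C[C:1]1=[CH:4][C:8](=O)[C@@H:2]1c1ccco1>>C/[C:1]([CH:4]=[C:8]=O)=[CH:2]/c1ccco1`. The step drawn here, read from left to right, is an electrocyclic ring opening of a cyclobutenone to a vinylketene.

Start on the left-hand side. The reactant has a four-membered carbon ring, and going round it the atoms run C1, C4, C8, C2 and back to C1. C8 is the ketone carbon and carries the oxygen. C4 carries one hydrogen and has its double bond to C1. C1 carries the methyl group. C2 is the saturated ring carbon, bonded to both C1 and C8. It carries one hydrogen and the furan ring, attached through the furan carbon next to the furan oxygen, and it is the one stereocentre of the molecule.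

Now the changes, bond by bond. C8-C2 breaks, and this is the one bond on the list that goes altogether. C8-C4 rises to a double bond. C1-C2 rises to a double bond. C4-C1 drops to a single bond. No bond forms between atoms that were apart in the reactant, and none of the bonds to the methyl group, to the hydrogens or inside the furan ring is among those that change.

The product is an open chain with two new features. One is the ketene end, where C8 bears double bonds to both C4 and the oxygen. The other is the alkene between C1 and C2, with the methyl group on C1 and the hydrogen and the furan ring on C2, which is no longer a stereocentre.

In this class one molecule passes through the saddle point; level, geometries and harmonic frequencies: B3LYP-D3(BJ)/def2-SVP; an ideal gas, 298.15 K, 1 atm; barriers count from the minimum at the reactant end of the path. Added here are the changes in zero-point energy and thermal enthalpy and the entropy term, which is minus the temperature times the change in entropy. 25.6 kcal/mol in electronic energy, 23.6 kcal/mol in free energy: a correction of -2.0 kcal/mol. The entropy term alone comes to -0.2 kcal/mol: a single molecule keeps its translation and nearly all its rotation on the way to the saddle point. In the 96 reactions counted for this class the median correction is -1.4 kcal/mol, four in five from -2.0 kcal/mol to -1.0 kcal/mol; here it lies at the lower end of that range. Taking 1.4 kcal/mol off the electronic barrier of each of these reactions gave the one in free energy to within 0.6 kcal/mol in at least four cases in five: the margin to keep. Here: 24.2 kcal/mol with the median correction, 23.6 kcal/mol by the calculation: 0.6 kcal/mol apart, inside the margin.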